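The methoxy member: `CO[C:4]1=[C:9](Cl)[CH2:7][O:1][C:2](=O)[CH2:8]1>>CO[C:4]([C:9](Cl)=[CH2:7])=[CH2:8].O=[C:2]=[O:1]`. The 3-fluorophenyl member: `O=[C:2]1[CH2:8][C:4](c2cccc(F)c2)=[C:9](Cl)[CH2:7][O:1]1>>O=[C:2]=[O:1].Fc1cccc([C:4](=[CH2:8])[C:9](Cl)=[CH2:7])c1`. The two reactions drawn here belong to one class: read from left to right, each is a retro-hetero-Diels-Alder loss of carbon dioxide from a 3,6-dihydro-2-pyranone to a diene.

Same in both: the ring skeleton, its chlorine and every bond change. Each reactant is built on a ring of six members, five carbons and one oxygen. Reading round it: O1, then C2, the carbonyl carbon of the ring ester, then the methylene C8, then C4, C9, the methylene C7, and back to O1. C4 and C9 share the ring double bond, and C9 carries the chlorine. Two bonds break, C8-C2 and C7-O1, and no atoms that were apart become bonded. The remaining changes are in bond order: C8-C4 rises to a double bond, C9-C7 rises to a double bond, O1-C2 rises to a double bond, and C4-C9 drops to a single bond.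

One group differs, and it sits on C4. In the methoxy member, C4 carries an oxygen bearing a methyl. In the 3-fluorophenyl member, C4 carries a benzene ring through one of its carbons, with the fluorine meta to that link. None of the bonds at C4 breaks, but both of its ring bonds change order, and its neighbour C8 is an atom that loses a bond. The products are carbon dioxide, built from C2, O1 and the carbonyl oxygen, and an open-chain diene running C8, C4, C9, C7, with the chlorine on C9 and the varied group on C4.

Electronic energy and the gas phase hold for every barrier here; for either member a barrier is the height above the reactant at its lowest located minimum; no structure is optimised anew for either level: the geometries are those of B3LYP-D3(BJ)/def2-SVP; no lower barrier is named where the two lie within 1.0 kcal/mol. At B3LYP/def2-SVP the barrier is 33.3 kcal/mol for the methoxy member and 41.0 kcal/mol for the 3-fluorophenyl member; between the two lies a gap of 7.7 kcal/mol, the methoxy member being the lower. The methoxy member comes to a barrier of 32.5 kcal/mol at B3LYP-D3(BJ)/def2-SVP, the 3-fluorophenyl member to one of 39.5 kcal/mol; the gap is 7.0 kcal/mol, and the lower barrier is the methoxy member's. Going from B3LYP/def2-SVP to B3LYP-D3(BJ)/def2-SVP, the barrier of the methoxy member moves by -0.8 kcal/mol, that of the 3-fluorophenyl member by -1.5 kcal/mol: the gap (the 3-fluorophenyl member's barrier less the methoxy member's) goes from +7.7 kcal/mol to +7.0 kcal/mol and so moves by 0.7 kcal/mol. Over 387 counted pairs, made of 306 reactions of this class, a single barrier moves by a median of 0.9 kcal/mol, the gap of a pair by a median of 0.4 kcal/mol, signs left aside; eight of ten gaps keep within 1.0 kcal/mol; of the 253 pairs whose gap is called at B3LYP/def2-SVP, the order is kept at B3LYP-D3(BJ)/def2-SVP by 236, turned round by none and too close to call for 17; this pair is one of those counted. For a further pair of this class, take the gap at B3LYP/def2-SVP as the estimate of the gap at B3LYP-D3(BJ)/def2-SVP, usually to within 1.0 kcal/mol; a single barrier is another matter: its median move, 0.9 kcal/mol, is at least twice the gap's, 0.4 kcal/mol; none of these numbers says how accurate either level is. Here the gap moves by 0.7 kcal/mol and so lies within the 1.0 kcal/mol that eight of ten keep; the order of the two holds, with the methoxy member the lower at B3LYP/def2-SVP as at B3LYP-D3(BJ)/def2-SVP.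

How often such an estimate holds was counted on some computed cases of the class; for further cases it may hold less often.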